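Let us stand at the board and begin with what the drawing alone tells us. Here is the cyanomethyl member, written as a reaction: `Fc1cccc([N:9]=[N+:3]=[N-:8])c1.N#CC[CH:5]=[CH2:2]>>N#CC[C@H:5]1[N:9](c2cccc(F)c2)[N:3]=[N:8][CH2:2]1`. The azide `[N-:8]=[N+:3]=[N:9]c1cccc(F)c1` is shared by all five members. Its N9 carries the aromatic ring with the fluorine meta to the azide, N3 is the central nitrogen, and N8 is the terminal nitrogen. The partner has the double bond C5-C2. C2 is a bare methylene end, and C5 carries the group that varies from member to member.

In every member, the reaction joins the two molecules at both ends of the azide. N9-C5 forms, and N8-C2 forms. The double bond C5-C2 drops to a single bond, and so does N9-N3. The reacting atoms N9, N3, N8, C2 and C5 form a ring of five atoms at the transition state, and this holds for all five members.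

So the varied group stands directly on a reacting carbon, the one that receives the aryl-bearing nitrogen N9. It stands two bonds away from C2, and the azide itself stays the same throughout. What differs, then, is the atom and the chain attached to C5. Let us write the partners in a column and sort them by that attached atom.

Three partners attach a carbon to C5. In the cyanomethyl partner `[CH2:2]=[CH:5]CC#N`, a methylene carbon stands between C5 and the cyano group. In the formyl partner `[CH2:2]=[CH:5]C=O`, C5 bears a carbonyl carbon, and that carbon carries a hydrogen. In the trifluoroacetyl partner `[CH2:2]=[CH:5]C(=O)C(F)(F)F`, C5 again bears a carbonyl carbon, and this one carries a trifluoromethyl group. The remaining two partners attach a heteroatom. The nitro partner `[CH2:2]=[CH:5][N+](=O)[O-]` has on C5 a nitrogen with a formal positive charge, joined to two oxygens, one of them with a formal negative charge. The methoxy partner `[CH2:2]=[CH:5]OC` has on C5 an oxygen, which carries a methyl group.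

That gives us our questions. How high is the barrier for each partner? How far have the two new bonds come at the transition state? And which quantity at that point changes from member to member along with the barrier?

We start with the energies. Energies are given in electronic energy at ωB97M-V/def2-TZVP//B3LYP-D3(BJ)/def2-SVP in the gas phase and a barrier is counted from the separated molecules, unless something else is named.

We take the partners in groups on the board. The lowest barriers in electronic energy above the separated molecules at ωB97M-V/def2-TZVP//B3LYP-D3(BJ)/def2-SVP in the gas phase in the series are about the same: 16.8 kcal/mol for the nitro member and 16.9 kcal/mol for the trifluoroacetyl member. Next we write up two of the partners with carbon on C5: the barrier in electronic energy above the separated molecules at ωB97M-V/def2-TZVP//B3LYP-D3(BJ)/def2-SVP in the gas phase for the cyanomethyl member, 18.3 kcal/mol, and that for the formyl member, 18.4 kcal/mol, are about the same. The methoxy partner, with its oxygen on C5, comes out with a barrier of 19.4 kcal/mol in electronic energy above the separated molecules at ωB97M-V/def2-TZVP//B3LYP-D3(BJ)/def2-SVP in the gas phase for the methoxy member. Across all five partners, the calculation spans a range of 2.6 kcal/mol between the lowest and the highest value of the barrier in electronic energy above the separated molecules at ωB97M-V/def2-TZVP//B3LYP-D3(BJ)/def2-SVP in the gas phase in the series.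

Now we look at the saddle point itself. Bond orders are Wiberg bond orders in the IAO basis and charges are IAO charges, at B3LYP-D3(BJ)/def2-SVP. Where on the path does it stand, and which of the two new bonds has come further? The transition state is early in all five members. Let us look closely at two members, the one with oxygen on C5 and the one with the trifluoromethyl group on its carbonyl. For the methoxy partner, N9-C5 stands at 25% of its change in bond order at the transition state of the methoxy member, and N8-C2 stands at 43% of its change in bond order. At the transition state of the methoxy member, N8-C2 is further along than N9-C5. For the trifluoroacetyl partner, N9-C5 stands at 30% of its change in bond order at the transition state of the trifluoroacetyl member, and N8-C2 stands at 48% of its change in bond order. N8-C2 is further along than N9-C5 at the transition state of the trifluoroacetyl member. The optimised structures of these two have N9-C5 measuring 2.27 Å at the transition state of the methoxy member and N9-C5 measuring 2.21 Å at the transition state of the trifluoroacetyl member.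

Now the charges, one atom at a time, across all five members. We begin with N9, the nitrogen that bears the aromatic ring. In rising order of the charge on N9 at the transition state: the methoxy member, -0.22 e; the cyanomethyl member, -0.19 e; the formyl member, -0.16 e, and the nitro member, -0.16 e, and the trifluoroacetyl member, -0.16 e, about the same.

The next atom on the board is C5, the carbon that bears the varied group. In rising order of the charge on C5 at the transition state: the trifluoroacetyl member, -0.17 e, and the formyl member, -0.15 e, about the same; the cyanomethyl member, -0.09 e, and the nitro member, -0.08 e, about the same; the methoxy member, 0.12 e. Does the charge on C5 at the transition state go along with the barrier here?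

Among the five members, in four of the five pairs that differ in both, the lower barrier in electronic energy above the separated molecules at ωB97M-V/def2-TZVP//B3LYP-D3(BJ)/def2-SVP in the gas phase goes with the more negative charge on C5 at the transition state, in the other one with the more positive; in two further pairs the barrier differs though that charge does not.

We turn now to C2, the methylene end of the double bond. In rising order of the charge on C2 at the transition state: the methoxy member, -0.35 e; the cyanomethyl member, -0.29 e; the nitro member, -0.26 e, and the formyl member, -0.25 e, and the trifluoroacetyl member, -0.25 e, about the same. Does the charge on C2 at the transition state go along with the barrier here?

Among the five members, in every pair that differs in both, the lower barrier in electronic energy above the separated molecules at ωB97M-V/def2-TZVP//B3LYP-D3(BJ)/def2-SVP in the gas phase goes with the less negative charge on C2 at the transition state; in two further pairs the barrier differs though that charge does not.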